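`c1csc([C:4]#[N+:5][O-:2])c1.C[C:6](Cl)=[CH2:7]`

Five reacting atoms make up the ring in which the bonds change: C4, N5 and O2 from one molecule, C6 and C7 from the other. The reaction as drawn is `c1csc([C:4]#[N+:5][O-:2])c1.C[C:6](Cl)=[CH2:7]>>C[C@@:6]1(Cl)[O:2][N:5]=[C:4](c2cccs2)[CH2:7]1`.

The step drawn here, read from left to right, is a 1,3-dipolar cycloaddition of a nitrile oxide to an alkene.

Take the two molecules one at a time. In `c1csc([C:4]#[N+:5][O-:2])c1` the chain runs from C4 through N5 to O2: C4 carries the five-membered sulfur ring and is joined to N5 by a triple bond, N5 bears the formal plus charge and O2 the formal minus charge. In `C[C:6](Cl)=[CH2:7]` C6 carries a methyl group and a chlorine atom and is joined by a double bond to C7, the methylene end.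

The product `C[C@@:6]1(Cl)[O:2][N:5]=[C:4](c2cccs2)[CH2:7]1` holds a five-membered ring of O2, N5, C4, C7 and C6. C4-C7 forms and O2-C6 forms, and C7-C6 drops to a single bond. In the product N5 is joined to C4 by a double bond and to O2 by a single bond, and C6 keeps its methyl group and its chlorine atom.

Now to the path. The setting, unless another is named: electronic energy, B3LYP-D3(BJ)/def2-SVP, the gas phase, with a barrier measured from the complex of the two partners. By bond order is meant the Wiberg bond order in the IAO basis. The pairs of atoms to look at are C4 with C7 and O2 with C6. 4% of the way along the stretch of the path in which the bonds change, the electronic energy at B3LYP-D3(BJ)/def2-SVP in the gas phase lies 13.0 kcal/mol above the complex of the two partners; C4-C7 measures 2.48 Å (bond order 0.07), O2-C6 measures 2.65 Å (0.05).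

Where does the transition state lie? 27% of the stretch of the path in which the bonds change lies before the transition state.

How high does it stand? The climb comes out as a barrier of 17.9 kcal/mol in electronic energy above the complex of the two partners at B3LYP-D3(BJ)/def2-SVP in the gas phase. Beside it stands a barrier of 19.7 kcal/mol in electronic energy above the complex of the two partners at ωB97M-V/def2-TZVP//B3LYP-D3(BJ)/def2-SVP in the gas phase.

How far have the two forming bonds come at the transition state? At the transition state the two forming bonds stand, on average, at 25% of their change in bond order; under 40% counts as early and over 60% as late, so it is early; the per cent of the stretch measures something else, the place on the way.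

Do the two new bonds change together or one after the other? Along the path C4-C7 changes before O2-C6. C4-C7 is half changed at 38% of the stretch of the path in which the bonds change, and O2-C6 is half changed at 59% of that stretch. The path runs in one stage.

What do C4-C7 and O2-C6 measure past the transition state? 74% of the way along the stretch of the path in which the bonds change, the electronic energy at B3LYP-D3(BJ)/def2-SVP in the gas phase lies 12.4 kcal/mol below the complex of the two partners; C4-C7 measures 1.61 Å (bond order 0.92), O2-C6 measures 1.92 Å (0.63). At 74% of that stretch the path is not yet at its end: the energy there lies 27.0 kcal/mol above the minimum at the product end of the path. For the step as drawn the calculation gives a reaction energy that comes to -39.4 kcal/mol in electronic energy between the minima at the two ends of the path at B3LYP-D3(BJ)/def2-SVP in the gas phase. This step's reaction energy is better taken from ωB97M-V/def2-TZVP, which on the same geometries gives -49.6 kcal/mol.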